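The reactants are the bromide ion `[Br-:2]` and the ammonium cation `C[CH:9](C)[CH2:7][N+:4](C)(C)C`. In the cation, N4 bears the positive formal charge and three methyl groups, and it is bonded to the methylene carbon C7. C7 is joined to C9, a carbon that carries two methyl groups and the hydrogen H9. The products are `[BrH:2]`, `[CH2:7]=[C:9](C)C` and `C[N:4](C)C`. Br2-H9 forms, H9-C9 breaks, C7-N4 breaks, and C9-C7 rises to a double bond. The arrangement at the transition state is anti.

The forecaster reasoned that bromide would be a weak base for taking a hydrogen from an unactivated aliphatic carbon. It reasoned that the charged nitrogen should help by acidifying H9 and by leaving as a neutral amine, but that the bond from carbon to nitrogen would still be costly to break. A high barrier was therefore expected. For the reaction energy the forecaster argued that two ions well stabilised by the medium would give way to three neutral molecules, so that an energetic cost was expected.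

The convention for the energies comes next: barriers are counted from the separated molecules; the geometries were optimised in that medium too; unless something else is named they are given in electronic energy, in a conductor-like polarizable continuum model of acetonitrile, at ωB97M-V/def2-TZVP//B3LYP-D3(BJ)/ma-def2-SVP (with p functions on hydrogen). For this saddle point the calculation gives a barrier in electronic energy above the separated molecules at ωB97M-V/def2-TZVP//B3LYP-D3(BJ)/ma-def2-SVP (with p functions on hydrogen) in a conductor-like polarizable continuum model of acetonitrile that comes to 47.4 kcal/mol. On the height of the step, the blind forecast of 32.0 kcal/mol for the barrier in electronic energy above the separated molecules at ωB97M-V/def2-TZVP//B3LYP-D3(BJ)/ma-def2-SVP (with p functions on hydrogen) in a conductor-like polarizable continuum model of acetonitrile was 15.4 kcal/mol too low. The energy balance of the two sides is a 41.9 kcal/mol reaction energy in electronic energy between the separate, relaxed molecules of the two sides at ωB97M-V/def2-TZVP//B3LYP-D3(BJ)/ma-def2-SVP (with p functions on hydrogen) in a conductor-like polarizable continuum model of acetonitrile. The blind forecast of 18.0 kcal/mol for the reaction energy in electronic energy between the separate, relaxed molecules of the two sides at ωB97M-V/def2-TZVP//B3LYP-D3(BJ)/ma-def2-SVP (with p functions on hydrogen) in a conductor-like polarizable continuum model of acetonitrile was 23.9 kcal/mol too low.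

The same saddle point can be quoted in other kinds of energy. With the vibrational ground level included, one obtains a barrier in electronic energy with zero-point energy above the separated molecules at ωB97M-V/def2-TZVP//B3LYP-D3(BJ)/ma-def2-SVP (with p functions on hydrogen) in a conductor-like polarizable continuum model of acetonitrile that comes to 38.6 kcal/mol. The thermal terms lead to a barrier in enthalpy above the separated molecules at ωB97M-V/def2-TZVP//B3LYP-D3(BJ)/ma-def2-SVP (with p functions on hydrogen) in a conductor-like polarizable continuum model of acetonitrile that comes to 39.6 kcal/mol. Next in the series stands a barrier in free energy (harmonic, 1 atm) above the separated molecules at ωB97M-V/def2-TZVP//B3LYP-D3(BJ)/ma-def2-SVP (with p functions on hydrogen) in a conductor-like polarizable continuum model of acetonitrile that comes to 43.6 kcal/mol. A different handling of the soft vibrations yields a barrier in free energy (low modes after Grimme, 1 atm) above the separated molecules at ωB97M-V/def2-TZVP//B3LYP-D3(BJ)/ma-def2-SVP (with p functions on hydrogen) in a conductor-like polarizable continuum model of acetonitrile that comes to 44.6 kcal/mol. The standard state of a free energy fixes the reference concentration or pressure at which every species is counted, and for dissolved species the usual choice is a molar concentration in place of the pressure of an ideal gas. With that choice the computed value is a barrier in free energy (low modes after Grimme, 1 M) above the separated molecules at ωB97M-V/def2-TZVP//B3LYP-D3(BJ)/ma-def2-SVP (with p functions on hydrogen) in a conductor-like polarizable continuum model of acetonitrile that comes to 42.7 kcal/mol.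

There remains the starting point of the count. Anion and cation can meet ahead of the saddle point, and the pair that they form offers a second place to count from. For this starting point the optimised structures give a barrier in electronic energy above the complex of the two partners at ωB97M-V/def2-TZVP//B3LYP-D3(BJ)/ma-def2-SVP (with p functions on hydrogen) in a conductor-like polarizable continuum model of acetonitrile that comes to 50.0 kcal/mol. In free energy, the same starting point gives a barrier in free energy (low modes after Grimme, 1 M) above the complex of the two partners at ωB97M-V/def2-TZVP//B3LYP-D3(BJ)/ma-def2-SVP (with p functions on hydrogen) in a conductor-like polarizable continuum model of acetonitrile that comes to 39.2 kcal/mol.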